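Let us start where the forecaster started, with nothing but the two drawings on the board. The forecaster thought at once of a cycloaddition in which a four-atom unit of one molecule closes onto a double bond of the other. Before we follow that thought, we fix our names: partner A is `[CH2:9]=[C:7]([CH:6]=[O:2])CC`, which bears O2, C6, C7 and C9, and partner B is `[CH:8]1=[CH:4]CC1`, which bears C4 and C8. As drawn, two bonds form, C9-C4 and O2-C8, and the product carries a six-membered ring with one oxygen in it, joined to the four-membered ring that partner B brings along. In the same drawings C7-C6 rises to a double bond, while C9-C7, C6-O2 and C4-C8 each go from double to single.

Now the reasoning toward the guesses. The forecaster reasoned that the electronic match between the two molecules would be a weak one, so that the barrier should come out well above that of a strongly polarised pair. It thought that the ethyl group on C7 would add something to that barrier. For the geometry, the forecaster expected the carbon-carbon contact to be the tighter of the two at the saddle point, because the terminal carbon of the four-atom unit was thought to carry the greater orbital weight and because carbon-carbon overlap should be the stronger. The carbon-oxygen contact was expected to stay long. The forecaster concluded that one advanced bond and one lagging bond would place the transition state in the central region.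

We turn to the calculation, and we take the geometry before anything else. The reacting atoms form a ring of six at the saddle point, in the exo arrangement, and the path has a single stage. For the carbon-carbon contact the optimised structure has C9-C4 at 2.06 Å at the transition state. On that distance, the forecast of 2.10 Å for C9-C4 came out 0.04 Å too long, which counts as a hit. The other contact to ask about is the one to oxygen, and there we find O2-C8 at 2.21 Å. The forecast of 2.45 Å for O2-C8 came out 0.24 Å too long. For scale, the finished ring has C9-C4 at 1.54 Å at the product end of the path and O2-C8 at 1.41 Å.

How much bonding stands in these contacts? One convention goes on the board here: the charges are IAO charges and the bond orders are of Wiberg's kind, in the IAO basis, at B3LYP-D3(BJ)/def2-SVP. With that settled, the bond order of C9-C4 at the transition state, 0.45, is larger than that of O2-C8, 0.26. Set against the product, C9-C4 has covered 45% of the way to its product bond order at the transition state, and O2-C8 has covered 27% of the way to its product bond order. We also note that on average the two forming bonds stand at 36% of their change in bond order. As to where on the path the saddle point lies, the blind forecast that the transition state would be central does not hold: this is an early transition state.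

What about the flow of electrons between the two molecules? Looking at the frontier orbitals, the gap from the HOMO of partner A to the LUMO of partner B at B3LYP-D3(BJ)/def2-SVP, 7.4 eV, is larger than the gap from the HOMO of partner B to the LUMO of partner A at B3LYP-D3(BJ)/def2-SVP, 5.0 eV. Counting charge over each molecule, partner A has taken up 0.16 e of charge at the transition state.

Only now do we need energies, and they need their own convention: what follows is electronic energy with zero-point energy at ωB97M-V/def2-TZVP on geometries from B3LYP-D3(BJ)/def2-SVP in the gas phase wherever nothing else is named, with each barrier counted from the complex of the two partners. We can ask what it costs to bend each molecule into its shape at the saddle point, and the answer is that the electronic distortion energy of partner B at B3LYP-D3(BJ)/def2-SVP in the gas phase, 9.8 kcal/mol, is smaller than that of partner A, 18.3 kcal/mol. Against those costs stands an electronic interaction energy of -11.0 kcal/mol between the two distorted partners at the transition state at B3LYP-D3(BJ)/def2-SVP in the gas phase. Across the whole step we get a reaction energy in electronic energy with zero-point energy between the minima at the two ends of the path at ωB97M-V/def2-TZVP//B3LYP-D3(BJ)/def2-SVP in the gas phase that comes to -28.2 kcal/mol. That leaves the height of the climb itself, for which the calculation gives a barrier of 25.4 kcal/mol in electronic energy with zero-point energy above the complex of the two partners at ωB97M-V/def2-TZVP//B3LYP-D3(BJ)/def2-SVP in the gas phase. Here the blind forecast of 23.0 kcal/mol for the barrier in electronic energy with zero-point energy above the complex of the two partners at ωB97M-V/def2-TZVP//B3LYP-D3(BJ)/def2-SVP in the gas phase came out 2.4 kcal/mol too low.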